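On the board stand two drawings: `O=[C:7](CO)[CH:3]=[O:4]>>O=[C:7](CO)[O+:4]=[CH-:3]` is the first reaction, and `C[C@@H]1[N:1](C)[CH2:10]1>>C[C@@H]1[NH+:1](C)[CH-:10]1` is the second reaction. We take them slowly, atom by atom, and we keep each drawing's labels to that drawing alone.

The first reaction starts from `[O:4]=[CH:3][C:7](=O)CO`. Reading along the chain, we meet an aldehyde group, whose carbon is C3 and whose oxygen is O4. Beside it stands a ketone carbon, C7, with an oxygen of its own, and C7 also carries a hydroxymethyl group. The two carbonyl groups are neighbours, joined by C7-C3. Now we look at the right side of the arrow. C7-O4 forms: the aldehyde oxygen is now bound to the ketone carbon. C7-C3 breaks: the two carbons that were neighbours share no bond any more. O4 now stands between C7 and C3, and C3 is a terminal atom, bound to O4 and to its hydrogen. As drawn, C3 and O4 are joined by a double line on both sides of the arrow. The right side puts a formal plus on O4 and a formal minus on C3, and neither charge is there on the left. C7 keeps its own oxygen and its hydroxymethyl group. Every hydrogen stays where it was: on C3, on the methylene carbon and on the hydroxyl oxygen. Where the left side had a link from carbon to carbon, the right side has a link from carbon through oxygen to carbon. C7, C3 and O4 are the three atoms of the ring at the transition state. What does the calculation give for the insertion of O4 between C7 and C3?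

The level is ωB97M-V/def2-TZVP on geometries from B3LYP-D3(BJ)/def2-SVP in the gas phase throughout; each barrier is counted from the minimum at the reactant end of the path. A frequency calculation at B3LYP-D3(BJ)/def2-SVP gives the zero-point and thermal terms; the temperature is 298.15 K. The barrier of the first reaction, kind by kind, in kcal/mol: 66.7 (electronic energy), 65.2 (with zero-point energy), 64.9 (enthalpy), 65.6 (free energy, harmonic, 1 atm), 65.6 (free energy, low modes after Grimme, 1 M).

The second reaction starts from `C[C@H]1[CH2:10][N:1]1C`, a ring of three atoms: two carbons and a nitrogen. The nitrogen, N1, bears a methyl group. One ring carbon bears a methyl group too, and its configuration is drawn. The other ring carbon, C10, carries hydrogens alone, and H10 is our name for the one among them that moves. The remaining hydrogens sit on the two methyl groups and on the ring carbon with the methyl group. Across the arrow the ring stays whole, and every carbon and nitrogen keeps its neighbours among the heavy atoms. N1-H10 forms and C10-H10 breaks: H10 has moved from the carbon to the neighbouring nitrogen. On the right N1 has a formal plus and C10 a formal minus. What is new is a hydrogen on the nitrogen, which had none on the left, and a ring carbon with a formal charge. And what comes out for the passage of H10 from C10 to N1?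

The barrier of the second reaction, kind by kind, in kcal/mol: 66.3 (electronic energy), 63.0 (with zero-point energy), 63.1 (enthalpy), 63.0 (free energy, harmonic, 1 atm), 63.0 (free energy, low modes after Grimme, 1 M). A move of the standard state from 1 atm to 1 M changes neither free-energy barrier: one species goes in and one saddle point comes out in each reaction. The low modes' treatment after Grimme moves the first reaction's barrier by 0.0 and the second's by 0.0 kcal/mol in the last step, apart from the standard state.

Back to the two drawings. Both right sides carry a formal plus on an atom other than carbon and a formal minus on the carbon bound to it, and both stay neutral overall. In each drawing one bond forms and one breaks. The starting materials look quite unlike each other: one is an open chain with three oxygen atoms, the other a ring with a nitrogen and no oxygen at all. In the first reaction the heavy atoms change their order along the chain. In the second reaction they keep their places, and the atom that moves is a hydrogen. The methyl groups of the second reaction and the hydroxymethyl group of the first reaction stand outside the changing bonds. Side by side on the board, one or more of the bonds that form or break in the second reaction end at a hydrogen atom, in the first reaction none does; both start from one molecule and end as one; the two are paired because their electronic barriers lie within 5.0 kcal/mol, their heavy atoms within three, they share no molecule and are not of one class. In electronic energy the two barriers lie within 1.0 kcal/mol of each other; in free energy (low modes after Grimme, 1 M) the first reaction's is the higher by 2.6 kcal/mol. Zero-point energy gives +1.8, the step to enthalpy -0.4, the step to free energy +0.8 and the last step 0.0 kcal/mol to the first reaction's barrier less the second's: in sum +2.2 kcal/mol, from +0.4 kcal/mol in electronic energy to +2.6 kcal/mol in free energy (low modes after Grimme, 1 M); a plus raises the first reaction's barrier against the second's. Of the four steps zero-point energy moves the gap most; among pairs of this kind (a hydrogen at the changing bonds in one reaction alone; both from one molecule to one) chosen as this one is, computed alike, in which one step leads at all, it is that step in 74 of every 100. Adding zero-point energy moves the second reaction's barrier by -3.3 and the first reaction's by -1.5 kcal/mol: the second reaction's step is the lower.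

The bond that breaks, C10-H10, sits on the ring, at the carbon next to N1 that carries hydrogens alone. As drawn, the first reaction starts with four bonds to hydrogen, the second with nine. Above 2,500 cm-1 the first reaction has four modes in the reactant and four at the saddle point, the second nine and eight; in both the first count equals the number of bonds to hydrogen atoms; C10-H10, the one bond to hydrogen that breaks in the second reaction, stands beside one such mode that is missing at its saddle point; the first reaction has no bond to hydrogen that breaks and keeps every such mode. The first reaction's zero-point step has +0.2 from the modes above 2,500 cm-1 and -1.7 kcal/mol from all other modes together, the second's -4.4 and +1.1 kcal/mol: the part of the modes above 2,500 cm-1 is the lower in the second reaction. In this pair, as in 79 of 100 of its kind, the lower zero-point step is that of the reaction with a hydrogen among the atoms whose bonds form or break; here every pair of the kind is counted, whichever step leads, and only the two zero-point steps are compared. In the second reaction one stretch of a bond to hydrogen, a mode above 2,500 cm-1, is there in the reactant and not at the saddle point: that of the bond that breaks; its zero-point energy comes off the barrier; all other modes together close again 2.8 kcal/mol of the gap of 4.6 kcal/mol that the modes above 2,500 cm-1 put between the two zero-point steps.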